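The bonds we have to make and break stand in this drawing, `N#Cc1ccc([C:6]2=[CH:1][C@@H:8]([B:9]3OCCO3)[CH:3]=[CH:7]2)cc1>>N#Cc1ccc([C:6]2=[CH:7][C@H:3]([B:9]3OCCO3)[CH:8]=[CH:1]2)cc1`: B9-C3 forms and B9-C8 breaks. Let us read the structures before anything else. Five carbons, C6, C1, C8, C3 and C7, make up the central ring, and C8 and C3 are neighbours in it. On the left C8 carries the boron atom B9, which belongs to a five-membered ring of its own with two oxygens and two carbons. C6 carries a benzene ring with a cyano group in the para position. The drawing also moves the double bonds: C8-C1 rises to a double bond and C7-C6 rises to a double bond, while C3-C7 drops to a single bond and C6-C1 drops to a single bond.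

The step drawn here, read from left to right, is a [1,5]-sigmatropic shift of a boryl group around a cyclopentadiene ring. The two sides of this step are mirror images of one molecule, which a drawing without stereo marks does not show: the step is degenerate.

We want two things from the calculation. How high is the barrier for this step, and how far does that number differ from one level to the next? The saddle point and the minima on both sides are optimised at B3LYP-D3(BJ)/def2-SVP, and every other level we discuss is a single point on those geometries. The setting, unless another is named: electronic energy, B3LYP-D3(BJ)/def2-SVP, the gas phase, with a barrier measured from the reactant at its lowest located minimum.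

We begin with the level that found the structures, where the calculation gives a barrier of 13.4 kcal/mol above the reactant at its lowest located minimum, in electronic energy at B3LYP-D3(BJ)/def2-SVP in the gas phase. For the two ends of the step it has a reaction energy that comes to 0.0 kcal/mol between the reactant and the product, each at its lowest located minimum, in electronic energy at B3LYP-D3(BJ)/def2-SVP in the gas phase.

Now we take one basis set after another, then one functional after another. What do we get from B3LYP-D3(BJ)/6-31G(d)? On those geometries it comes to a barrier of 14.0 kcal/mol above the reactant at its lowest located minimum, in electronic energy at B3LYP-D3(BJ)/6-31G(d)//B3LYP-D3(BJ)/def2-SVP in the gas phase. The ends of the step come out with a reaction energy that comes to 0.0 kcal/mol between the reactant and the product, each at its lowest located minimum, in electronic energy at B3LYP-D3(BJ)/6-31G(d)//B3LYP-D3(BJ)/def2-SVP in the gas phase. With B3LYP-D3(BJ)/def2-SVP as the reference, B3LYP-D3(BJ)/6-31G(d)//B3LYP-D3(BJ)/def2-SVP moves the barrier, counted from the reactant at its lowest located minimum, by no more than 0.6 kcal/mol, in electronic energy in the gas phase: the two values count as about the same.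

We write B3LYP-D3(BJ)/def2-TZVP beneath it. Here we compute a barrier of 15.0 kcal/mol above the reactant at its lowest located minimum, in electronic energy at B3LYP-D3(BJ)/def2-TZVP//B3LYP-D3(BJ)/def2-SVP in the gas phase. Beside that barrier we note a reaction energy that comes to 0.0 kcal/mol between the reactant and the product, each at its lowest located minimum, in electronic energy at B3LYP-D3(BJ)/def2-TZVP//B3LYP-D3(BJ)/def2-SVP in the gas phase. With B3LYP-D3(BJ)/def2-SVP as the reference, B3LYP-D3(BJ)/def2-TZVP//B3LYP-D3(BJ)/def2-SVP gives a barrier, counted from the reactant at its lowest located minimum, that is 1.6 kcal/mol higher, in electronic energy in the gas phase.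

Which barrier comes with M06-2X/def2-TZVP? We have a barrier of 12.1 kcal/mol above the reactant at its lowest located minimum, in electronic energy at M06-2X/def2-TZVP//B3LYP-D3(BJ)/def2-SVP in the gas phase. The ends of the step carry a reaction energy that comes to 0.0 kcal/mol between the reactant and the product, each at its lowest located minimum, in electronic energy at M06-2X/def2-TZVP//B3LYP-D3(BJ)/def2-SVP in the gas phase. With B3LYP-D3(BJ)/def2-SVP as the reference, M06-2X/def2-TZVP//B3LYP-D3(BJ)/def2-SVP gives a barrier, counted from the reactant at its lowest located minimum, that is 1.3 kcal/mol lower, in electronic energy in the gas phase.

The next entry on the board is ωB97M-V/def2-TZVP. In the calculation this is a barrier of 13.4 kcal/mol above the reactant at its lowest located minimum, in electronic energy at ωB97M-V/def2-TZVP//B3LYP-D3(BJ)/def2-SVP in the gas phase. For the two ends we add a reaction energy that comes to 0.0 kcal/mol between the reactant and the product, each at its lowest located minimum, in electronic energy at ωB97M-V/def2-TZVP//B3LYP-D3(BJ)/def2-SVP in the gas phase. From B3LYP-D3(BJ)/def2-SVP to ωB97M-V/def2-TZVP//B3LYP-D3(BJ)/def2-SVP the barrier, counted from the reactant at its lowest located minimum, moves by 0.0 kcal/mol: the two values count as about the same; both barriers are in electronic energy in the gas phase.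

That leaves ωB97X-D/6-311+G(d,p), with its own basis set. On the same geometries the calculation yields a barrier of 14.4 kcal/mol above the reactant at its lowest located minimum, in electronic energy at ωB97X-D/6-311+G(d,p)//B3LYP-D3(BJ)/def2-SVP in the gas phase. The ends of the step stand at a reaction energy that comes to 0.1 kcal/mol between the reactant and the product, each at its lowest located minimum, in electronic energy at ωB97X-D/6-311+G(d,p)//B3LYP-D3(BJ)/def2-SVP in the gas phase. With B3LYP-D3(BJ)/def2-SVP as the reference, ωB97X-D/6-311+G(d,p)//B3LYP-D3(BJ)/def2-SVP moves the barrier, counted from the reactant at its lowest located minimum, by no more than 1.0 kcal/mol, in electronic energy in the gas phase: the two values count as about the same.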